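How far apart do the two computed barriers of this step lie, and what do I allow for on a next step of the same kind?

Let us take it slowly and begin with the groups on the reacting atoms, in the reaction as drawn: `CC(=O)[CH:5]=[N+:3]=[N-:9].FC(F)(F)[N:1]=[CH2:8]>>CC(=O)[C@H:5]1[N:3]=[N:9][N:1](C(F)(F)F)[CH2:8]1`. As drawn, from left to right, this step is a 1,3-dipolar cycloaddition of a diazo compound to an imine.

In the diazo compound `CC(=O)[CH:5]=[N+:3]=[N-:9]`, C5 is the carbon of the diazo unit. It carries one hydrogen and an acetyl group, whose carbonyl carbon is bonded straight to C5. Next along the chain stands N3, drawn with a formal positive charge, and at the end stands N9, drawn with a formal negative charge. The imine `FC(F)(F)[N:1]=[CH2:8]` has a carbon-nitrogen double bond between C8 and N1. C8 is a methylene end, with two hydrogens and no other group. N1 carries the trifluoromethyl group, bonded through that group's carbon, and has no hydrogen.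

Now pair the ends. C5 and N9 are the two ends of the three-atom chain, and C8 and N1 are the two ends of the imine double bond. Two bonds form: C5-C8 joins the two carbons, and N9-N1 joins the two nitrogens. In the same step, C5-N3 drops to a single bond, and C8-N1 drops to a single bond. Between N3 and N9 a double bond is drawn on both sides of the arrow.

The product `CC(=O)[C@H:5]1[N:3]=[N:9][N:1](C(F)(F)F)[CH2:8]1` holds a new ring of five atoms, is free of formal charges, and has a stereocentre at C5, which bears the acetyl group, a hydrogen, N3 and C8.

The geometries come from B3LYP-D3(BJ)/def2-SVP; the barriers, electronic energies in the gas phase, count from the separated molecules. At B3LYP-D3(BJ)/def2-SVP this step's barrier is 12.3 kcal/mol, at B3LYP-D3(BJ)/def2-TZVP 15.1 kcal/mol: a move by +2.8 kcal/mol. For that change the class's median is +3.3 kcal/mol over 54 steps computed alike; eight of ten lie between +2.3 kcal/mol and +4.9 kcal/mol; this step lies inside that span. A next step of this class computed alike: its barrier at B3LYP-D3(BJ)/def2-SVP plus the class's median, give or take 1.6 kcal/mol, is what to expect at B3LYP-D3(BJ)/def2-TZVP: it held in eight of ten or more of these steps. This step's own sum, 15.6 kcal/mol, misses its barrier at B3LYP-D3(BJ)/def2-TZVP by 0.5 kcal/mol: within the allowance; without the median added the miss is 2.8 kcal/mol; this step is itself among the 54 steps counted.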